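`CCOC(=O)[C:7]1=[CH:4][C:5](=O)[C@@H:3]1[Si](C)(C)C`

Both molecules are four-membered rings with the same reacting carbons. C3 carries the trimethylsilyl group and a hydrogen, C5 is the ketone carbon, C4 carries a hydrogen, and C7 carries the group that varies. The ethoxycarbonyl member is drawn with its product as `CCOC(=O)[C:7]1=[CH:4][C:5](=O)[C@@H:3]1[Si](C)(C)C>>CCOC(=O)/[C:7]([CH:4]=[C:5]=O)=[CH:3]/[Si](C)(C)C`. The methoxymethyl member is drawn in the same way as `COC[C:7]1=[CH:4][C:5](=O)[C@H:3]1[Si](C)(C)C>>COC/[C:7]([CH:4]=[C:5]=O)=[CH:3]/[Si](C)(C)C`.

What must change in the bonds? C5-C3 breaks and the ring opens. C5-C4 rises to a double bond, C7-C3 rises to a double bond, and C4-C7 drops to a single bond. C5 ends up bound to C4 and to its oxygen by two double bonds.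

Where does the change of group sit? C7 keeps all its neighbours, and it stands next to C3, one end of the bond that breaks. The ethoxycarbonyl group and the methoxymethyl group both stand on this atom.

What should the two groups do? From the structures one would expect the methoxymethyl group to act as a weakly donating alkyl group, outside the pi system of the reaction. The forecaster reasoned that the ester group would take up the density flowing from the breaking bond into the new pi bond between C3 and C7. The forecaster argued that the silyl group on C3 would push the same way. It expected the conjugation of the ester group to grow along the path and to be partly felt at the transition state. The forecaster concluded that the ethoxycarbonyl member would have the lower barrier, and it guessed a definite gap between the two.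

The level is ωB97M-V/def2-TZVP//B3LYP-D3(BJ)/def2-SVP in the gas phase and the energies are given in electronic energy, unless something else is named; a barrier is counted from the reactant at its lowest located minimum. The blind forecast that the ethoxycarbonyl member would have the lower barrier does not hold: the barrier in electronic energy above the reactant at its lowest located minimum at ωB97M-V/def2-TZVP//B3LYP-D3(BJ)/def2-SVP in the gas phase for the methoxymethyl member, 23.2 kcal/mol, is lower than that for the ethoxycarbonyl member, 24.7 kcal/mol. On the size of the gap, the blind forecast of 1.5 kcal/mol for the gap by which the ethoxycarbonyl member would lie below the other, both barriers taken in electronic energy above the reactant at its lowest located minimum at ωB97M-V/def2-TZVP//B3LYP-D3(BJ)/def2-SVP in the gas phase, came out 3.0 kcal/mol too large. Read from one member to the other, the barrier in electronic energy above the reactant at its lowest located minimum at ωB97M-V/def2-TZVP//B3LYP-D3(BJ)/def2-SVP in the gas phase of the ethoxycarbonyl member lies 1.5 kcal/mol above that of the methoxymethyl member.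

What do the two transition states look like? Charges are IAO charges and bond orders are Wiberg bond orders in the IAO basis, at B3LYP-D3(BJ)/def2-SVP. The first place to look is the bond that breaks, with its ketone carbon. The two members are about the same in the share of its change in bond order that C5-C3 has made and the charge on C5, all at the transition state. As for the position on the path, the transition state is central in both members.

The other end of the bond that breaks is C3, the atom beside the varied group. The charge on C3 at the transition state of the methoxymethyl member, -0.51 e, is more negative than that at the transition state of the ethoxycarbonyl member, -0.48 e.

Where does each step end? The reaction energy in electronic energy between the separate, relaxed molecules of the two sides at ωB97M-V/def2-TZVP//B3LYP-D3(BJ)/def2-SVP in the gas phase for the ethoxycarbonyl member, -4.7 kcal/mol, is lower than that for the methoxymethyl member, -2.5 kcal/mol.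

How do the two barriers look at the level of the geometries? The methoxymethyl member has a 21.7 kcal/mol barrier in electronic energy above the reactant at its lowest located minimum at B3LYP-D3(BJ)/def2-SVP in the gas phase for the methoxymethyl member. The ethoxycarbonyl member has a 22.7 kcal/mol barrier in electronic energy above the reactant at its lowest located minimum at B3LYP-D3(BJ)/def2-SVP in the gas phase for the ethoxycarbonyl member.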